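Can you walk me through `Clc1ccc([C:8]#[N+:9][S-:1])cc1.C1CC1[C:2]#[CH:6]>>Clc1ccc(-[c:8]2[n:9][s:1][c:2](C3CC3)[cH:6]2)cc1`, and tell me how high its barrier is and how far that number differs from one setting to another?

Begin with the bonds: C8-C6 forms and S1-C2 forms, in the same step, and no bond has to break. Two bonds are drawn triple in the reactants: C8-N9 in the sulfur compound and C6-C2 in the alkyne. The product draws each of them as a ring bond.

Now take the partners one at a time. In the sulfur compound, a para-chlorophenyl ring is joined to C8, C8 is joined to N9, and N9 is joined to S1, where the chain ends. N9 carries a formal plus charge and S1 a formal minus charge. The three atoms C8, N9 and S1 are the unit that adds, and C8 and S1 are its outer atoms. The alkyne offers two atoms: C6 carries the hydrogen, and C2 carries the cyclopropyl group.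

Three atoms from one partner and two from the other make the five-membered ring of the product. Walk around that ring and you pass S1, N9, C8, C6 and C2, and then come back to S1. The link between nitrogen and sulfur is present on both sides of the reaction. The formal charges are gone, as the product is drawn with none. The para-chlorophenyl group stays on C8, the cyclopropyl group stays on C2, and the hydrogen stays on C6. The three-membered cyclopropyl ring and the chlorine are drawn unchanged. The sulfur end of the chain therefore meets the alkyne carbon that bears the cyclopropyl group, and C8 meets the alkyne carbon that bears the hydrogen.

No structure was relaxed in a solvent: each number there rests on single points at the gas-phase geometries and is set against the gas phase; energies are electronic, at B3LYP-D3(BJ)/def2-SVP, the barrier counted from the complex of the two partners; 0.5 kcal/mol or less counts as about the same.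

For this addition of the alkyne to the sulfur compound, the calculation finds a barrier of 15.9 kcal/mol in the gas phase.

The conductor-like model leaves the barrier unchanged to the tenth of a kcal/mol in acetonitrile and leaves it unchanged to the tenth of a kcal/mol in toluene: both count as about the same as in the gas phase.

SMD lowers the barrier by 0.2 kcal/mol in acetonitrile and raises it by 0.1 kcal/mol in toluene: both count as about the same as in the gas phase.

Which of the two continuum models is used, the conductor-like one or SMD, moves the barrier by no more than 0.5 kcal/mol for either solvent.

The charges are IAO charges.

The labelled atoms are S1, N9 and C8 of the chain, with C8 on the para-chlorophenyl ring, and C6 and C2 of the alkyne: C8-C6 and S1-C2 form, and C8-N9 and C6-C2 are the two bonds drawn triple in the reactants that stand as ring bonds in the product.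

At the transition state the labelled atoms bear about as much charge, signs aside, as at the reactant end of the path.

In every 100 steps computed alike whose labelled atoms bear about as much charge, signs aside, at the transition state, acetonitrile in the conductor-like model lowers the barrier in 46, raises it in 18 and leaves it about the same in 36: this step belongs to the 36 with about the same barrier; in SMD acetonitrile leaves this step's barrier about the same.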